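`Fc1ccc(-c2ccc[c:4]([N+:6]#[C-:9])c2)cc1`

Let us start with what the drawing gives us. C4 is a carbon of a benzene ring, and it carries the isocyanide group through N6. C9 is the terminal carbon of that group, and as drawn N6 bears a formal plus charge and C9 a formal minus charge. The ring atoms on either side of C4 carry hydrogen. A second benzene ring is attached meta to C4, and it has a fluorine para to the bond that joins the two rings.

Here is the step on the board: `Fc1ccc(-c2ccc[c:4]([N+:6]#[C-:9])c2)cc1>>Fc1ccc(-c2ccc[c:4]([C:9]#[N:6])c2)cc1`. The step drawn here, read from left to right, is a rearrangement of an isocyanide to a nitrile. Reading across the arrow, C4-N6 breaks and C4-C9 forms. On the right, C9 is bonded to C4 and N6 is the terminal atom.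

How high is the saddle point between these two ends? And when we say "the barrier", which number do we mean? The level is ωB97M-V/def2-TZVP//B3LYP-D3(BJ)/def2-SVP in the gas phase and the energies are given in electronic energy, unless something else is named; a barrier is counted from the reactant at its lowest located minimum. The calculation gives this step a 37.1 kcal/mol barrier in electronic energy above the reactant at its lowest located minimum at ωB97M-V/def2-TZVP//B3LYP-D3(BJ)/def2-SVP in the gas phase.

Now we bring in the vibrations, one kind of energy at a time. Our next entry is a 35.5 kcal/mol barrier in electronic energy with zero-point energy above the reactant at its lowest located minimum at ωB97M-V/def2-TZVP//B3LYP-D3(BJ)/def2-SVP in the gas phase. Beneath it we write a 35.4 kcal/mol barrier in enthalpy above the reactant at its lowest located minimum at ωB97M-V/def2-TZVP//B3LYP-D3(BJ)/def2-SVP in the gas phase. The line after that is a 35.7 kcal/mol barrier in free energy (harmonic, 1 atm) above the reactant at its lowest located minimum at ωB97M-V/def2-TZVP//B3LYP-D3(BJ)/def2-SVP in the gas phase. Treating the low modes differently, we arrive at a 35.6 kcal/mol barrier in free energy (low modes after Grimme, 1 atm) above the reactant at its lowest located minimum at ωB97M-V/def2-TZVP//B3LYP-D3(BJ)/def2-SVP in the gas phase.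

The standard state of a free energy for a dissolved species is the reference concentration at which that species is taken to be present. Changing it, we write a 35.7 kcal/mol barrier in free energy (harmonic, 1 M) above the reactant at its lowest located minimum at ωB97M-V/def2-TZVP//B3LYP-D3(BJ)/def2-SVP in the gas phase, and beside that a 35.6 kcal/mol barrier in free energy (low modes after Grimme, 1 M) above the reactant at its lowest located minimum at ωB97M-V/def2-TZVP//B3LYP-D3(BJ)/def2-SVP in the gas phase.

What happens to the number if the geometries stay put and only the method for the energy changes? The barrier in electronic energy above the reactant at its lowest located minimum in the gas phase, always with the saddle point and the minima on both sides as optimised at B3LYP-D3(BJ)/def2-SVP, comes to 42.2 kcal/mol at B3LYP-D3(BJ)/def2-SVP, 39.3 kcal/mol at B3LYP-D3(BJ)/def2-TZVP, 37.9 kcal/mol at PBE0-D3(BJ)/def2-TZVP, 38.3 kcal/mol at ωB97X-D/6-311+G(d,p) and 37.1 kcal/mol at ωB97M-V/def2-TZVP. Taking these one at a time, in electronic energy in the gas phase, the change from B3LYP-D3(BJ)/def2-SVP to B3LYP-D3(BJ)/def2-TZVP//B3LYP-D3(BJ)/def2-SVP lowers the barrier, counted from the reactant at its lowest located minimum, by 2.8 kcal/mol. Next, in electronic energy in the gas phase, the change from B3LYP-D3(BJ)/def2-SVP to PBE0-D3(BJ)/def2-TZVP//B3LYP-D3(BJ)/def2-SVP lowers the barrier, counted from the reactant at its lowest located minimum, by 4.3 kcal/mol. And in electronic energy in the gas phase, the change from B3LYP-D3(BJ)/def2-SVP to ωB97X-D/6-311+G(d,p)//B3LYP-D3(BJ)/def2-SVP lowers the barrier, counted from the reactant at its lowest located minimum, by 3.9 kcal/mol.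

What does a surrounding continuum do to the number? We take acetonitrile now. Going from the gas phase to a conductor-like polarizable continuum model of acetonitrile at B3LYP-D3(BJ)/def2-SVP, in electronic energy, moves the barrier, counted from the reactant at its lowest located minimum, by 0.2 kcal/mol, which counts as about the same, and going from the gas phase to the SMD (solvation model based on density) continuum model of acetonitrile at B3LYP-D3(BJ)/def2-SVP, in electronic energy, moves the barrier, counted from the reactant at its lowest located minimum, by 0.6 kcal/mol, which counts as about the same. Then we take toluene. Going from the gas phase to a conductor-like polarizable continuum model of toluene at B3LYP-D3(BJ)/def2-SVP, in electronic energy, moves the barrier, counted from the reactant at its lowest located minimum, by 0.1 kcal/mol, which counts as about the same, and going from the gas phase to the SMD (solvation model based on density) continuum model of toluene at B3LYP-D3(BJ)/def2-SVP, in electronic energy, moves the barrier, counted from the reactant at its lowest located minimum, by 0.3 kcal/mol, which counts as about the same.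

Where does the step lead? The path ends at `N#Cc1cccc(-c2ccc(F)cc2)c1`, with a reaction energy of -19.2 kcal/mol in electronic energy between the minima at the two ends of the path at B3LYP-D3(BJ)/def2-SVP in the gas phase. The same two ends give a reaction energy of -19.7 kcal/mol in electronic energy between the minima at the two ends of the path at ωB97M-V/def2-TZVP//B3LYP-D3(BJ)/def2-SVP in the gas phase.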